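`C1CCC(/[CH:9]=[CH:2]\[CH2:7][O:1][C:4]#[N:6])C1>>C1CCC([C@@H:9]([N:6]=[C:4]=[O:1])[CH:2]=[CH2:7])C1`

`Clc1ccccc1/[CH:9]=[CH:2]\[CH2:7][O:1][C:4]#[N:6]>>Clc1ccccc1[C@H:9]([N:6]=[C:4]=[O:1])[CH:2]=[CH2:7]`

The pair shown is made of two reactions of a single class: from left to right as drawn, a [3,3]-sigmatropic rearrangement of an allylic cyanate or thiocyanate to an isocyanate or isothiocyanate each time.

One change between the two: the cyclopentyl member has a cyclopentyl group on C9, and the 2-chlorophenyl member has a 2-chlorophenyl group there, its chlorine on the ring carbon next to the one bonded to C9. Left-hand side, both members: an allylic cyanate. C7 is a methylene carbon bonded to O1 and to C2, O1 carries the cyano group of C4 and N6, and C2 is double-bonded to C9. Right-hand side, both members: an isocyanate, with N6, C4 and O1 in a chain attached through N6, and a terminal vinyl group of C2 and C7. New on the right-hand side: N6-C9. Gone from it: O1-C7. The drawing also changes elsewhere: C2-C9 drops to a single bond, C7-C2 rises to a double bond, C4-O1 rises to a double bond, and N6-C4 is triple on the left-hand side and double on the right-hand side. The changed group sits directly on C9 on both sides, so it is on an atom whose bonds change: an alkene end on the left-hand side, the carbon bearing N6 and C2 on the right-hand side.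

The structures of reactants and products were optimised once, in the gas phase, and both media use them; what is compared throughout is the electronic reaction energy at B3LYP-D3(BJ)/def2-SVP; reaction energies are ranked with their signs, the more negative being the lower, and not ranked at 1.0 kcal/mol or less apart; one definition serves both members: right-hand side less left-hand side, taken between the reactant and the product, each at its lowest located minimum.

In the gas phase, -30.2 kcal/mol is computed as the reaction energy of the cyclopentyl member, -27.4 kcal/mol as that of the 2-chlorophenyl member, so that the cyclopentyl member lies 2.8 kcal/mol lower.

Taken in a conductor-like polarizable continuum model of acetonitrile, the reaction energy is -27.2 kcal/mol in the cyclopentyl member's case and -24.6 kcal/mol in the 2-chlorophenyl member's: a difference of 2.6 kcal/mol, and the cyclopentyl member lies lower.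

The difference, the 2-chlorophenyl member's reaction energy less the cyclopentyl member's, is what a formal exchange would cost or give: the 2-chlorophenyl member's reaction forwards together with the cyclopentyl member's backwards.

On going from the gas phase to the conductor-like model of acetonitrile the reaction energy of the cyclopentyl member shifts by +3.0 kcal/mol, the one of the 2-chlorophenyl member by +2.8 kcal/mol; that takes the difference from +2.8 kcal/mol to +2.6 kcal/mol: a change of 0.2 kcal/mol.

For 205 pairs from 147 reactions of the class, by size, reaction energies shift by 2.8 kcal/mol in the median and differences change by 0.5 kcal/mol; eight in ten differences change by no more than 1.0 kcal/mol; for the 151 pairs that can be ranked in the gas phase, the ranking in the conductor-like model of acetonitrile is the same in 136, reversed in none and too close to call in 15; that count includes this pair.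

On a further pair from this class, carry the difference in the gas phase over unchanged; eight times out of ten the difference in the conductor-like model of acetonitrile lies within 1.0 kcal/mol of that; the ranking is kept in 136 of 151 ranked pairs; the 0.5 kcal/mol of a difference compares with 2.8 kcal/mol for a reaction energy on its own: at least double; the accuracy of the continuum model is not what these counts test.

Carried over unchanged, this pair's difference would be off by 0.2 kcal/mol, within the 1.0 kcal/mol allowed; in the gas phase as in the conductor-like model of acetonitrile, the lower reaction energy belongs to the cyclopentyl member.

How often such an estimate holds was counted on some computed cases of the class; for further cases it may hold less often.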